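In the labelled reaction `CC(C)(c1ccncc1)[C:3]#[CH:7].C[S:5][OH:1]>>CC(C)(c1ccncc1)[C:3](=[CH2:7])[S@@:5](C)=[O:1]`, C3 of the terminal alkyne `[CH:7]#[C:3]C(C)(C)c1ccncc1` carries a quaternary carbon, which bears two methyl groups and a pyridine ring, while C7 carries one hydrogen. The ring is six-membered, and its nitrogen stands para to the ring carbon joined to the quaternary carbon. In the sulfenic acid `C[S:5][OH:1]`, S5 bears a methyl group and O1, and O1 bears H1. The step drawn here, read from left to right, is a syn addition of a sulfenic acid to an alkyne over five centres, giving the vinyl sulfoxide. Two new bonds are drawn, and one is lost. C3-S5 forms at the internal alkyne carbon, the one next to the quaternary carbon. C7-H1 forms at the terminal alkyne carbon. O1-H1 breaks, which takes the acidic hydrogen from oxygen to carbon. C7-C3, a triple bond in the alkyne, is drawn as a double bond in the product `[CH2:7]=[C:3]([S@@:5](C)=[O:1])C(C)(C)c1ccncc1`. There, C7 is a terminal methylene carbon bearing the former H1 and its own hydrogen. C3 bears S5 and the quaternary carbon, and S5 bears C3, the methyl group and a double bond to O1, with one configuration drawn at sulfur. Barriers from the separated molecules, in electronic energy, in the gas phase, on geometries optimised at B3LYP-D3(BJ)/def2-SVP. The barrier of this step: 3.7 kcal/mol at B3LYP-D3(BJ)/def2-SVP; 10.0 kcal/mol at ωB97M-V/def2-TZVP; the move, +6.3 kcal/mol. The moves of 338 steps computed alike in its class have the median +6.1 kcal/mol; between +5.4 kcal/mol and +6.8 kcal/mol fall eight of ten moves: this step lies inside that span. For a next step of this class computed alike, add the class's median to its barrier at B3LYP-D3(BJ)/def2-SVP and allow 0.7 kcal/mol either way for the barrier at ωB97M-V/def2-TZVP: it held in eight of ten or more of these steps. Before anything is added, this step's two barriers stand 6.3 kcal/mol apart; the class's median added gives a sum of 9.8 kcal/mol, 0.2 kcal/mol away: within the allowance. This step belongs to the 338 steps counted.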